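The bonds to make and break, named by atom label, can be read from this drawing: `O=[C:2]([N:7]=[N+:6]=[N-:9])[c:3]1cccnc1>>[N:9]#[N:6].O=[C:2]=[N:7][c:3]1cccnc1`. The step drawn here, read from left to right, is a Curtius rearrangement.

On the product side C3-N7 forms, a new bond from the ring carbon C3 to the nitrogen N7. C3-C2 breaks, which takes the carbonyl carbon C2 off the ring. N7-N6 breaks as well, which parts the three-nitrogen chain between N7 and the middle atom N6. C2-N7, a single bond on the left, rises to a double bond. N6-N9, drawn double on the left, is a triple bond on the right.

The left side holds one molecule, `[N-:9]=[N+:6]=[N:7][C:2](=O)[c:3]1cccnc1`, an acyl azide. C3 belongs to a six-membered pyridine ring, and one ring carbon stands between C3 and the ring nitrogen. C2 bears a doubly bonded oxygen and links C3 to N7. N7, N6 and N9 are joined in a row, with a formal plus charge on N6 and a formal minus charge on N9. The right side holds two molecules. `[N:9]#[N:6]` is dinitrogen, made of N6 and N9, with no formal charges. `O=[C:2]=[N:7][c:3]1cccnc1` is an isocyanate, in which N7 stands between C3 and C2, and C2 has two double bonds, one to N7 and one to oxygen.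

Both levels are run on one set of geometries, from B3LYP-D3(BJ)/def2-SVP; each reaction energy is taken between the separate, relaxed molecules of the two sides; all energies are electronic energies in the gas phase. At B3LYP-D3(BJ)/def2-SVP this step's reaction energy is -44.5 kcal/mol; at B3LYP-D3(BJ)/def2-TZVP it is -49.0 kcal/mol; the shift is -4.5 kcal/mol. For this class (224 counted steps), the shift has a median of -4.8 kcal/mol, eight of ten from -5.4 kcal/mol to -4.5 kcal/mol; this step is among those counted and lies at the upper end of that span. Given a further step of the class, the class's rule gives its reaction energy at B3LYP-D3(BJ)/def2-TZVP as the one at B3LYP-D3(BJ)/def2-SVP less 4.8 kcal/mol, with a margin of 0.6 kcal/mol, that span's farthest reach from its median; the margin tells how well the one level can stand in for the other in this class, not how accurate either is. For this step the rule yields -44.5 kcal/mol less 4.8 kcal/mol, that is -49.3 kcal/mol, where B3LYP-D3(BJ)/def2-TZVP gives -49.0 kcal/mol, a gap of 0.3 kcal/mol, inside the margin.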